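What has to happen to the atoms when `N#Cc1cccc([C:7]#[N+:4][N-:6][CH:3]=[CH2:1])c1>>N#Cc1cccc([C:7]2=[N:4][N:6]=[CH:3][CH2:1]2)c1` runs from left to right?

Let us start with the bonds, and take the drawing slowly, atom by atom. One new bond has to be made: C7-C1 forms. The drawing has no bond that breaks outright, yet other bonds change their drawn order. C7-N4 is drawn triple on the left and double on the right. C3-C1 drops to a single bond, and N6-C3 rises to a double bond. N6-N4 is drawn single on both sides.

Now the atoms around those bonds. On the left, the atoms form an open chain: C7 is joined to N4, N4 to N6, N6 to C3, and C3 to C1. C7 and C1 are the two ends of that chain, and nothing joins them yet. N4 carries a formal plus charge and N6 a formal minus charge, and on the right both are neutral as drawn. C1 is the methylene end of the vinyl group on N6. C1 carries two hydrogens on both sides and C3 carries one, so no hydrogen moves. C7 bears the aryl ring, and its cyano group is drawn alike on both sides.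

The product holds a five-membered ring. Going round it, we meet C7, N4, N6, C3 and C1.

As drawn, from left to right, this step is a 1,5-electrocyclisation of an N-vinyl nitrile imine.

The drawing tells us where the atoms start and finish, and the energy along the way has to come from the calculation. Unless something else is named, an energy here is an electronic energy at B3LYP-D3(BJ)/def2-SVP in the gas phase, and a barrier is counted from the minimum at the reactant end of the path. Bond orders are Wiberg bond orders in the IAO basis. The path has a single stage.

Keep your eye on C7-C1, the bond that has to be made. 1% into the stretch of the path in which the bonds change, the electronic energy at B3LYP-D3(BJ)/def2-SVP in the gas phase stands at 12.2 kcal/mol above the minimum at the reactant end of the path; C7-C1 is 2.73 Å long (bond order 0.12).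

Where does the transition state lie? The transition state lies at 33% of the stretch of the path in which the bonds change.

How high does it stand? The calculation finds a barrier in electronic energy above the minimum at the reactant end of the path at B3LYP-D3(BJ)/def2-SVP in the gas phase that comes to 17.6 kcal/mol. Beside it stands a barrier in electronic energy above the minimum at the reactant end of the path at ωB97M-V/def2-TZVP//B3LYP-D3(BJ)/def2-SVP in the gas phase that comes to 13.1 kcal/mol.

How far has the bond change come at that saddle point? Judged by how far the bond change has come at the transition state, 28% (under 40% early, over 60% late), the transition state is early; the per cent of the stretch says where it lies on the way, which is another measure.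

Now return to C7-C1 beyond the transition state. 76% into the stretch of the path in which the bonds change, the electronic energy at B3LYP-D3(BJ)/def2-SVP in the gas phase stands at 4.8 kcal/mol below the minimum at the reactant end of the path; C7-C1 is 1.91 Å long (bond order 0.83).

The point at 76% of that stretch is not the path's end: its energy stands 34.2 kcal/mol above the minimum at the product end of the path. For the whole step, the calculation gives a -39.0 kcal/mol reaction energy in electronic energy between the minima at the two ends of the path at B3LYP-D3(BJ)/def2-SVP in the gas phase. With the geometries unchanged, a better level, ωB97M-V/def2-TZVP, gives this step a reaction energy of -51.5 kcal/mol.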